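`[c:8]12c(C(CC([CH2:4]1)(C)C)=O)c(C)[n:2][n:3]2-[c:6]1[c:1](cc(Cl)c[cH:5]1)Cl`
`n1c(-c2c(nn(-c3ccccc3)c2Cl)C)c2[c:11]([n:12]c1N)[n:16](-[c:14]1[c:10](Cl)cc(c[cH:13]1)S(=O)(O)=O)[n:9]c2C`

The groups flanking the bond N3-C6 in `[c:8]12c(C(CC([CH2:4]1)(C)C)=O)c(C)[n:2][n:3]2-[c:6]1[c:1](cc(Cl)c[cH:5]1)Cl`, case A, and the bond N16-C14 in `n1c(-c2c(nn(-c3ccccc3)c2Cl)C)c2[c:11]([n:12]c1N)[n:16](-[c:14]1[c:10](Cl)cc(c[cH:13]1)S(=O)(O)=O)[n:9]c2C`, case B, open this discussion. Next to the axis of case A, C8 belongs to a fused ring, N2 is bare, C1 bears a chlorine and C5 bears a hydrogen. Of the four atoms beside the axis of case B, N9 is bare, C11 belongs to a fused ring, C13 bears a hydrogen and C10 bears a chlorine. Both geometries and energies stem from a neural network potential named OrbMol v2. Each of these bonds joins a nitrogen of a pyrazole ring to a carbon of a benzene ring, and the flanking positions carry the same kinds of atom and group in both drawings. The difference at the moving part lies a bond further out, on the fused side. C8 is bonded to a ring carbon that carries H4, part of the saturated stretch of a cyclohexanone ring, and that carbon stands beside a carbon bearing a pair of methyl groups. C11, by contrast, is bonded to N12, a bare nitrogen of an aromatic pyrimidine ring. In each the step is a turn around the bond that joins two aromatic rings, by way of the flat form. The path of case A can now be followed from the drawing. In the flat form of case A C8 lines up with C5, and N2 with C1. The twist of one ring against the other of case A is about 70° in the first minimum, 7° at the saddle point and about 65° in the second minimum. Where C8 of case A passes C5, the nearest approach is H4···H5 at 1.82 Å. The atom H4 belongs to the ring carbon attached to C8, on the fused side of the axis. The path of case B follows the same steps, with N12 standing where the carbon carrying H4 stood in case A. At the saddle point C11 of case B faces C13 and N9 faces C10. The twist of one ring against the other of case B reads 0° in the transition structure, against about 55° in the first minimum and about 55° in the second minimum. At the saddle point, where C11 of case B meets C13, N12···H13 is down to 2.10 Å. This contact sets a ring nitrogen against a benzene hydrogen, where case A set hydrogen against hydrogen. Gas-phase electronic energy is meant, counted from the first minimum. Along these paths, case A makes a climb of 12.5 kcal/mol to the saddle point for case A, and case B makes a climb of 4.9 kcal/mol to the saddle point for case B. A single starting conformer stands behind each barrier. Past the saddle point, each path descends into the second minimum. End minus start of case A is 0.1 kcal/mol, too little to call one the lower. The potential mimics ωB97M-V in def2-TZVPD. End minus start of case B comes to 0.0 kcal/mol, and the two count as level. Case B passes over a barrier 7.6 kcal/mol lower than that of case A. Away from the axis, case A carries a chlorine opposite C6 and a ketone on its fused ring, while case B carries a sulfonic acid group opposite C14, an amino group on the pyrimidine ring, and a second pyrazole ring bearing a phenyl group, a chlorine and a methyl group. The molecules differ in more than the groups beside the axis. The pairings described above name the route taken in each calculation. Each molecule has one computed transition state here, and more may exist.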